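The question is which bonds change in the step `COC(=O)[C:2]1=[C:1](c2cccc(F)c2)[N:3](C)[C:6](=[O:5])[C:4]1=[O:10]>>COC(=O)[C:2](/[C:1](c1cccc(F)c1)=[N:3]/C)=[C:4]=[O:10].[C-:6]#[O+:5]`, and how high its barrier is. C1 carries a phenyl ring with fluorine at its meta position and is bonded to N3, which carries a methyl group. C2 is double-bonded to C1 and carries a methyl ester group. C4 and C6 are neighbouring carbonyl carbons: C4 holds O10 and is bonded to C2, while C6 holds O5 and is bonded to N3. The atoms C1, C2, C4, C6 and N3 make up the five-membered ring of the reactant `COC(=O)C1=C(c2cccc(F)c2)N(C)C(=O)C1=O`. As drawn, from left to right, this step is a loss of carbon monoxide from a pyrrole-2,3-dione to an imidoylketene.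

The products are `C/[N:3]=[C:1](/[C:2](=[C:4]=[O:10])C(=O)OC)c1cccc(F)c1` and `[C-:6]#[O+:5]`. Two bonds break, N3-C6 and C6-C4, and these are the two ring bonds that hold C6. C6 leaves the ring with O5 as carbon monoxide, in which C6-O5 rises to a triple bond; the molecule is drawn with a formal negative charge on C6 and a formal positive charge on O5. The ring atoms that remain form an open chain running from N3 through C1 and C2 to C4. In that chain, N3-C1 rises to a double bond, which makes N3 an imine nitrogen that bears its methyl group and C1. C2-C1 drops to a single bond. C4-C2 rises to a double bond, and C4, now bonded to C2 and O10 alone, is the ketene carbon. C2 now bears the ester group, the ketene carbon and the imine carbon C1, and C1 bears the fluorinated phenyl ring.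

Electronic energies in the gas phase, barriers from the reactant at its lowest located minimum; both levels on geometries from B3LYP-D3(BJ)/def2-SVP. This step's barrier is 45.4 kcal/mol at B3LYP-D3(BJ)/def2-SVP and 42.3 kcal/mol at ωB97M-V/def2-TZVP: it moves by -3.1 kcal/mol. In its class, 125 steps computed alike, the same change comes to -2.7 kcal/mol in the median and to between -3.6 kcal/mol and -1.7 kcal/mol in eight of ten: this step lies inside that span. In eight of ten or more of these steps the class's median, added to the barrier at B3LYP-D3(BJ)/def2-SVP, gave the barrier at ωB97M-V/def2-TZVP to within 1.0 kcal/mol: on a next step of the class computed alike allow for that much. For this step the sum is 42.7 kcal/mol and the barrier at ωB97M-V/def2-TZVP 42.3 kcal/mol: 0.4 kcal/mol apart, within the allowance; taken as it is, the barrier at B3LYP-D3(BJ)/def2-SVP misses that at ωB97M-V/def2-TZVP by 3.1 kcal/mol; this step is itself among the 125 steps counted.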